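The drawing carries what is needed: `[c:1]1c(cc(cc1-c1nnc(o1)-c1ccc(/C=C2\c3ccc(Cl)cc3NC2=O)cc1)O)OC[CH:8]=[CH2:6]>>n1c(-c2ccc(/C=C3\c4c(NC3=O)cc(cc4)Cl)cc2)oc(-c2[c:1]3[C@H:8]([CH2:6])COc3cc(c2)O)n1`. C1 is a ring carbon with an open valence, and it stands between the ring carbon bearing the oxadiazole and the ring carbon bearing the allyl ether oxygen. C8 is the inner alkene carbon of that allyl group, joined to the oxygen through one methylene. C6 is the terminal methylene of the alkene. As drawn, the step is a five-membered ring closure by an aryl radical on an allyl group. One bond forms, C8-C1, and C6-C8 turns into a single bond. In the product, the new ring holds C1, C8, a methylene, the oxygen and the ring carbon next to C1, and C6 hangs off C8 bearing the open valence.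

The forecaster reasoned that an aryl radical would be among the most reactive carbon radicals. It expected a strong bond to carbon to form at the cost of a weak alkene pi bond. It also expected the transition state to be early. The forecaster thought that bringing the alkene over the in-plane radical orbital would cost some energy. Freezing the rotations of the allyl chain should add an entropy cost. The forming bond was expected to stay long, with the ring constraint pulling it in somewhat.

The calculation's geometry shows a C8-C1 length of 2.32 Å at the saddle point and a C6-C8 distance of 1.34 Å in the transition structure. On the forming bond, the forecast of 2.28 Å for C8-C1 came out 0.04 Å too short. The alkene bond starts from a C6-C8 distance of 1.32 Å at the reactant end of the path. For the energies, barriers count from the minimum at the start of the path, as gas-phase free energy (low modes after Grimme, 1 atm and 298 K). Both geometries and energies were taken from OrbMol v2, which is a neural network potential. The ring closure has a barrier of 2.5 kcal/mol. The blind forecast of 6.5 kcal/mol for the barrier was 4.0 kcal/mol too high. The step comes out with a reaction energy of -34.2 kcal/mol, between the two end minima. The path was followed from a single initial conformer. The potential was built to copy ωB97M-V with def2-TZVPD.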